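How high is the barrier of this step, and how far does the number differ from level to level?

Start with the structures: `C[C@@H:2]1[CH:6]=[C:1](c2ccc(F)cc2)[CH2:9][N:3]=[N:7]1>>C/[CH:2]=[CH:6]/[C:1](c1ccc(F)cc1)=[CH2:9].[N:3]#[N:7]`. The reactant is a six-membered ring of C2, C6, C1, C9, N3 and N7. C2 carries the methyl group and is bonded to N7. C1 carries the fluorophenyl group and sits between C6 and C9, and C9 is a methylene group bonded to N3. Across the ring from each other, C6 and C1 share one double bond, and N3 and N7 share another.

Now read the right-hand side. C2-N7 and C9-N3 break. C2-C6 and C1-C9 rise to double bonds, C6-C1 drops to a single bond, and N3-N7 goes from a double to a triple bond. As drawn, from left to right, this step is a retro-Diels-Alder loss of dinitrogen from a 3,6-dihydropyridazine to a diene.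

The saddle point and the minima on both sides were optimised at B3LYP-D3(BJ)/def2-SVP, and every other level here is a single point on those geometries. What barrier does each level give on them, and how far does each lie from the geometry's own level?

Energies are given in electronic energy at B3LYP-D3(BJ)/def2-SVP in the gas phase, unless something else is named, and a barrier is counted from the reactant at its lowest located minimum. For this saddle point the calculation finds a barrier of 9.1 kcal/mol in electronic energy above the reactant at its lowest located minimum at B3LYP-D3(BJ)/def2-SVP in the gas phase. Next in line comes a barrier of 8.4 kcal/mol in electronic energy above the reactant at its lowest located minimum at B3LYP/6-31G(d)//B3LYP-D3(BJ)/def2-SVP in the gas phase. Keeping that basis set and changing the functional brings a barrier of 11.9 kcal/mol in electronic energy above the reactant at its lowest located minimum at M06-2X/6-31G(d)//B3LYP-D3(BJ)/def2-SVP in the gas phase. Another functional on a new basis set yields a barrier of 13.1 kcal/mol in electronic energy above the reactant at its lowest located minimum at ωB97X-D/6-311+G(d,p)//B3LYP-D3(BJ)/def2-SVP in the gas phase. That same functional on a further basis set yields a barrier of 13.0 kcal/mol in electronic energy above the reactant at its lowest located minimum at ωB97X-D/def2-TZVP//B3LYP-D3(BJ)/def2-SVP in the gas phase. Keeping this basis set and changing the functional once more brings a barrier of 12.5 kcal/mol in electronic energy above the reactant at its lowest located minimum at ωB97M-V/def2-TZVP//B3LYP-D3(BJ)/def2-SVP in the gas phase.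

What about the whole step, from the ring to the diene and dinitrogen? The same sequence of levels starts with a reaction energy of -30.4 kcal/mol in electronic energy between the separate, relaxed molecules of the two sides at B3LYP-D3(BJ)/def2-SVP in the gas phase. Its next entry is a reaction energy of -33.5 kcal/mol in electronic energy between the separate, relaxed molecules of the two sides at B3LYP/6-31G(d)//B3LYP-D3(BJ)/def2-SVP in the gas phase. Then comes a reaction energy of -30.6 kcal/mol in electronic energy between the separate, relaxed molecules of the two sides at M06-2X/6-31G(d)//B3LYP-D3(BJ)/def2-SVP in the gas phase. After that stands a reaction energy of -32.8 kcal/mol in electronic energy between the separate, relaxed molecules of the two sides at ωB97X-D/6-311+G(d,p)//B3LYP-D3(BJ)/def2-SVP in the gas phase. The next entry is a reaction energy of -34.3 kcal/mol in electronic energy between the separate, relaxed molecules of the two sides at ωB97X-D/def2-TZVP//B3LYP-D3(BJ)/def2-SVP in the gas phase. The sequence closes with a reaction energy of -35.4 kcal/mol in electronic energy between the separate, relaxed molecules of the two sides at ωB97M-V/def2-TZVP//B3LYP-D3(BJ)/def2-SVP in the gas phase.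

Now return to the barrier and set each single point against the geometry's own level, in the same sequence. Going from B3LYP-D3(BJ)/def2-SVP to B3LYP/6-31G(d)//B3LYP-D3(BJ)/def2-SVP, in electronic energy in the gas phase, moves the barrier, counted from the reactant at its lowest located minimum, by 0.8 kcal/mol, which counts as about the same. Then, going from B3LYP-D3(BJ)/def2-SVP to M06-2X/6-31G(d)//B3LYP-D3(BJ)/def2-SVP, in electronic energy in the gas phase, raises the barrier, counted from the reactant at its lowest located minimum, by 2.7 kcal/mol. For the next basis set, going from B3LYP-D3(BJ)/def2-SVP to ωB97X-D/6-311+G(d,p)//B3LYP-D3(BJ)/def2-SVP, in electronic energy in the gas phase, raises the barrier, counted from the reactant at its lowest located minimum, by 3.9 kcal/mol. For the one behind it, going from B3LYP-D3(BJ)/def2-SVP to ωB97X-D/def2-TZVP//B3LYP-D3(BJ)/def2-SVP, in electronic energy in the gas phase, raises the barrier, counted from the reactant at its lowest located minimum, by 3.9 kcal/mol. Finally, going from B3LYP-D3(BJ)/def2-SVP to ωB97M-V/def2-TZVP//B3LYP-D3(BJ)/def2-SVP, in electronic energy in the gas phase, raises the barrier, counted from the reactant at its lowest located minimum, by 3.3 kcal/mol.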